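Which bonds have to be made and broken, and between which of the labelled atoms, in `COC[N:1]=[N+:3]=[N-:9].O=[N+]([O-])[C:2]1=[CH:4]CCC1>>COC[N:1]1[N:3]=[N:9][C@@H:4]2CCC[C@:2]12[N+](=O)[O-]`? As drawn, from left to right, this step is a 1,3-dipolar cycloaddition of an azide to an alkene.

N1-C2 and N9-C4 are the new bonds: these two bonds form between the ends of the azide and the ends of the alkene. No bond breaks outright as drawn. N1-N3 drops to a single bond, and C2-C4 drops to a single bond.

What are the two molecules on the left? One is methoxymethyl azide, a chain of three nitrogens, N1, N3 and N9, with the methoxymethyl group on N1, a formal positive charge on N3 and a formal negative charge on N9. The other is a cyclopentene with a nitro group on the alkene carbon C2; the alkene carbon C4 carries one hydrogen.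

What stands on the right? The product is one molecule of two fused rings. The new ring holds five atoms, N1, N3, N9, C4 and C2, and it shares C2-C4 with the carbocycle. N3 and N9 carry no formal charge in it.

What sits at the two carbons in the product? C2 carries N1, C4, the nitro group and a ring methylene; C4 carries N9, C2, one hydrogen and the other ring methylene. Both are stereocentres as drawn.

Only the level of the energy changes: the geometries are those of B3LYP-D3(BJ)/def2-SVP; the energies are electronic, in the gas phase; reaction energies are differences between the separate, relaxed molecules of the two sides.

For this step the calculation gives a reaction energy of -35.5 kcal/mol at B3LYP-D3(BJ)/def2-SVP and of -26.2 kcal/mol at B3LYP-D3(BJ)/def2-TZVP; that is a shift of +9.3 kcal/mol.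

For this class (636 counted steps), the shift has a median of +6.8 kcal/mol, eight of ten from +6.1 kcal/mol to +8.1 kcal/mol; this step is among those counted and lies over that span.

As to a further step of the class, its reaction energy at B3LYP-D3(BJ)/def2-SVP plus 6.8 kcal/mol stands for the one at B3LYP-D3(BJ)/def2-TZVP, give or take 1.3 kcal/mol (how far the span above reaches from its median); such a margin covers the move from one level to the other and says nothing of the error left at the second.

On this step: -35.5 kcal/mol plus 6.8 kcal/mol gives -28.7 kcal/mol; at B3LYP-D3(BJ)/def2-TZVP the calculation gives -26.2 kcal/mol, 2.5 kcal/mol away, outside the margin. With the geometries unchanged, a better level, ωB97M-V/def2-TZVP, gives this step a reaction energy of -37.4 kcal/mol.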